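Bonds to watch in `O=[C:1]1[O:2][CH2:9][C@H:5]1C(F)(F)F>>O=[C:1]=[O:2].FC(F)(F)[CH:5]=[CH2:9]`: C5-C1 and C9-O2 both break. The step drawn here, read from left to right, is a loss of carbon dioxide from a beta-lactone ([2+2] cycloreversion to an alkene). The reactant is a four-membered ring of three carbons and one oxygen. C1 is the carbonyl carbon, bonded in the ring to O2 and C5, and its exocyclic oxygen carries no label. C9, with two hydrogens, links O2 and C5. C5 carries one hydrogen and the trifluoromethyl group, and it is the one stereocentre drawn. The product side has two separate molecules. One is carbon dioxide, where C1 holds O2 and the unlabelled oxygen, and O2-C1 rises to a double bond. The other is the alkene, and C5-C9 rises to a double bond, with C9 as the terminal carbon. The products join no atom pair that was unbonded in the ring. C5 is an alkene carbon there, and the stereocentre is gone. One set of geometries, optimised at B3LYP-D3(BJ)/def2-SVP, serves both levels; all energies are electronic energies in the gas phase; each reaction energy is taken between the separate, relaxed molecules of the two sides. This step's reaction energy is -11.6 kcal/mol at B3LYP-D3(BJ)/def2-SVP and -17.9 kcal/mol at B3LYP-D3(BJ)/def2-TZVP; the shift is -6.3 kcal/mol. Over 172 counted steps of this class, the same change of level shifts the reaction energy by -6.0 kcal/mol in the median, by -6.7 kcal/mol to -5.1 kcal/mol in eight of ten; this step, one of those counted, lies inside that span. For a further step of this class, take 6.0 kcal/mol off the value at B3LYP-D3(BJ)/def2-SVP, and the result estimates that step's reaction energy at B3LYP-D3(BJ)/def2-TZVP, usually to within 0.9 kcal/mol, as far as that span reaches from the median; that margin is on the change of level alone. Worked on this step, -11.6 kcal/mol less 6.0 kcal/mol makes -17.6 kcal/mol, where B3LYP-D3(BJ)/def2-TZVP gives -17.9 kcal/mol, 0.3 kcal/mol away, inside the margin.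

How often such an estimate holds was counted on some computed cases of the class; for further cases it may hold less often.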